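`C=[C:8]([C-:9]=[NH2+:2])[CH2:5]O`

The bonds to be made and broken, C5-C9 and C5-C8, are read off the labelled reaction `C=[C:8]([C-:9]=[NH2+:2])[CH2:5]O>>C=[C:8]=[C:9]([NH2:2])[CH2:5]O`. The bonds that change in this step: a carbon-carbon bond forms, a carbon-carbon bond breaks, a carbon-carbon single bond becomes a double bond and a carbon-nitrogen double bond becomes a single bond; the members of its class, steps that start from one molecule, drawn from a public data set and recomputed here, share this pattern. In the steps of one class the same bonds change and the same ones share an atom; the members have at most 9 non-hydrogen atoms. The reactant is a neutral open chain of six non-hydrogen atoms: four carbons, one nitrogen and one oxygen. It is drawn with two formal charges, the negative one on C9 and the positive one on N2, and these two atoms share a double bond. N2 carries two hydrogens, and C9 carries none. C8 is the branching carbon of the chain: it holds a terminal methylene carbon through a double bond, and C9 and C5 through single bonds. C5 is a methylene carbon bearing a hydroxyl group. This hydroxymethyl unit changes its carbon partner between two neighbouring atoms: C5-C8 breaks and C5-C9 forms in the same step. C9-N2 drops to a single bond, and C9-C8 rises to a double bond. At the saddle point C5, C8 and C9 form a three-membered ring, with N2 outside it. The product is an allene with C8 as its central carbon; C9 now bears the amino group and the hydroxymethyl group, and both formal charges are gone. Measured from the minimum at the reactant end of the path, the two barriers share one level, B3LYP-D3(BJ)/def2-SVP, which also gave geometries and harmonic frequencies; the gas counts as ideal, 1 atm, 298.15 K; in this class one molecule passes through the saddle point. From electronic to Gibbs free energy a barrier adds three changes: zero-point energy, thermal enthalpy, and entropy times minus the temperature. This step's barrier is 43.0 kcal/mol in electronic energy and 40.5 kcal/mol in free energy: a correction of -2.5 kcal/mol. Taken alone the entropy term amounts to -0.2 kcal/mol; with one molecule, translation is kept and rotation nearly so, and what changes is vibration. Counted over 114 of the class's steps, the correction has a median of -1.3 kcal/mol; the middle four fifths reach from -2.2 kcal/mol to -0.5 kcal/mol; the step told here lies under that range. An estimate for a further step of the class: its electronic barrier with 1.3 kcal/mol taken off, give or take 0.9 kcal/mol; at least four counted steps in five bear that out. The rule's answer for this step is 41.7 kcal/mol, the calculated barrier 40.5 kcal/mol; they part by 1.2 kcal/mol: outside the margin.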